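`[CH2:6]=[CH:4][CH:7]=[CH2:2].C[C:1]([N+](=O)[O-])=[CH2:9]`

Student: If a paper quotes a barrier for butadiene adding to a nitroalkene, how does that number depend on the level it was obtained at?

Tutor: Let us start with the bonds. C6-C9 forms and C2-C1 forms. Within the diene `[CH2:6]=[CH:4][CH:7]=[CH2:2]`, C6-C4 drops to a single bond and C7-C2 drops to a single bond, while C4-C7 rises to a double bond. In the alkene `[CH2:9]=[C:1](C)[N+](=O)[O-]`, C9-C1 drops to a single bond. C1 is the carbon that bears the methyl group and the nitro group; C9 is its methylene end. The product `C[C@]1([N+](=O)[O-])CC=CCC1` is a cyclohexene with both of those groups on one ring carbon. At the saddle point the reacting atoms form a ring of six atoms, and the approach is endo.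

The saddle point and the minima on both sides were optimised once, at B3LYP-D3(BJ)/def2-SVP; every other level named below is a single point on those structures. Now a convention for what comes next: unless something else is named, an energy here is an electronic energy at B3LYP-D3(BJ)/def2-SVP in the gas phase, and a barrier is counted from the separated molecules.

How high is the climb at the geometry's own level? The calculation finds a barrier in electronic energy above the separated molecules at B3LYP-D3(BJ)/def2-SVP in the gas phase that comes to 10.2 kcal/mol. On the other side of the saddle point lies the cyclohexene, with a -48.7 kcal/mol reaction energy in electronic energy between the separate, relaxed molecules of the two sides at B3LYP-D3(BJ)/def2-SVP in the gas phase.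

What happens if only the basis set is exchanged? The single points give a barrier in electronic energy above the separated molecules at B3LYP-D3(BJ)/6-31G(d)//B3LYP-D3(BJ)/def2-SVP in the gas phase that comes to 9.7 kcal/mol. As for the difference, going from B3LYP-D3(BJ)/def2-SVP to B3LYP-D3(BJ)/6-31G(d)//B3LYP-D3(BJ)/def2-SVP, in electronic energy in the gas phase, moves the barrier, counted from the separated molecules, by 0.5 kcal/mol, which counts as about the same. The product side comes with a -48.1 kcal/mol reaction energy in electronic energy between the separate, relaxed molecules of the two sides at B3LYP-D3(BJ)/6-31G(d)//B3LYP-D3(BJ)/def2-SVP in the gas phase.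

Next, the level with the range-separated name and the original basis set. Here one obtains a barrier in electronic energy above the separated molecules at ωB97X-D/def2-SVP//B3LYP-D3(BJ)/def2-SVP in the gas phase that comes to 14.4 kcal/mol. Set against the start, going from B3LYP-D3(BJ)/def2-SVP to ωB97X-D/def2-SVP//B3LYP-D3(BJ)/def2-SVP, in electronic energy in the gas phase, raises the barrier, counted from the separated molecules, by 4.1 kcal/mol. For the whole step this level yields a -56.4 kcal/mol reaction energy in electronic energy between the separate, relaxed molecules of the two sides at ωB97X-D/def2-SVP//B3LYP-D3(BJ)/def2-SVP in the gas phase.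

Two levels remain, and they share their first name. The Pople-type one has a barrier in electronic energy above the separated molecules at M06-2X/6-311+G(d,p)//B3LYP-D3(BJ)/def2-SVP in the gas phase that comes to 13.6 kcal/mol. In the comparison, going from B3LYP-D3(BJ)/def2-SVP to M06-2X/6-311+G(d,p)//B3LYP-D3(BJ)/def2-SVP, in electronic energy in the gas phase, raises the barrier, counted from the separated molecules, by 3.4 kcal/mol. Its value for the step as a whole is a -50.7 kcal/mol reaction energy in electronic energy between the separate, relaxed molecules of the two sides at M06-2X/6-311+G(d,p)//B3LYP-D3(BJ)/def2-SVP in the gas phase.

And its partner? The computed result is a barrier in electronic energy above the separated molecules at M06-2X/def2-TZVP//B3LYP-D3(BJ)/def2-SVP in the gas phase that comes to 15.8 kcal/mol. With it belongs a -47.9 kcal/mol reaction energy in electronic energy between the separate, relaxed molecules of the two sides at M06-2X/def2-TZVP//B3LYP-D3(BJ)/def2-SVP in the gas phase. Against the geometry's own level, going from B3LYP-D3(BJ)/def2-SVP to M06-2X/def2-TZVP//B3LYP-D3(BJ)/def2-SVP, in electronic energy in the gas phase, raises the barrier, counted from the separated molecules, by 5.6 kcal/mol.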